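`N[N:7]([C:3](=O)O)[CH2:1]N`

Notes on this step, for later. On C1 sit an amino group and H1, and C1 is bonded to N7. N7 carries a second amino group and is also bonded to C3. C3 has a carbonyl oxygen and a hydroxyl group. Drawn with labels, the reaction is `N[N:7]([C:3](=O)O)[CH2:1]N>>N/[N:7]=[CH:1]/N.O=[CH:3]O`. So C3-H1 forms, C1-H1 breaks, N7-C3 breaks, and C1-N7 rises to a double bond. The reacting atoms form a ring of four atoms at the transition state.

From the structures the forecaster pictured H1 moving as a hydride from C1 to C3. The two nitrogens around C1 should make it a good hydride donor. The forecaster reasoned that the nitrogen on C3 would donate into the carbonyl and weaken C3 as an acceptor. It concluded that C3 would accept H1 only once N7-C3 had stretched. N7-C3 should therefore lengthen ahead of the hydride transfer. C3-H1 and C1-H1 should then change in a tighter window. A four-centre arrangement should force a bent hydrogen transfer with poor overlap. That would raise the barrier. Strong donor character at C1 should lower it again. The forecaster reasoned that the step would be close to thermoneutral, so the transition state should sit near the middle of the path. The path was expected to run in one continuous stage with no intermediate.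

Now the path itself. Convention for everything below: energies are given in electronic energy at B3LYP-D3(BJ)/def2-SVP in the gas phase, unless something else is named, and a barrier is counted from the minimum at the reactant end of the path. For the bonds, the bond orders are of Wiberg's kind, in the IAO basis. The bonds to watch are C3-H1, C1-H1 and N7-C3. 25% into the stretch of the path in which the bonds change, the electronic energy at B3LYP-D3(BJ)/def2-SVP in the gas phase stands at 74.4 kcal/mol above the minimum at the reactant end of the path; C3-H1 is 1.35 Å long (bond order 0.52), C1-H1 is 1.67 Å long (0.28), N7-C3 is 1.52 Å long (0.81).

Where does the transition state lie? The transition state lies at 26% of the stretch of the path in which the bonds change. The blind forecast that the transition state would be central holds: judged by how far the bond changes have come, the transition state is central.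

How high does the saddle point stand? The calculation gives a barrier of 74.5 kcal/mol in electronic energy above the minimum at the reactant end of the path at B3LYP-D3(BJ)/def2-SVP in the gas phase. Beside that stands a barrier of 76.0 kcal/mol in electronic energy above the minimum at the reactant end of the path at ωB97M-V/def2-TZVP//B3LYP-D3(BJ)/def2-SVP in the gas phase. Height of the climb: the blind forecast of 38.0 kcal/mol for the barrier in electronic energy above the minimum at the reactant end of the path at B3LYP-D3(BJ)/def2-SVP in the gas phase was 36.5 kcal/mol too low.

Do C1-H1 and C3-H1 change together or one after the other? Along the path C1-H1 and C3-H1 change together. And N7-C3 next to C3-H1? C3-H1 is further along than N7-C3 at the transition state. On the sequence of those two bonds, the blind forecast that N7-C3 would change before C3-H1 along the path has the numbers leaning against it: they put C3-H1 ahead, though not by enough on every measure for a firm call. Then the profile as a whole: the forecast that the path would run in one stage holds: the path runs in one stage.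

Then the same three bonds again: C3-H1, C1-H1 and N7-C3. 99% into the stretch of the path in which the bonds change, the electronic energy at B3LYP-D3(BJ)/def2-SVP in the gas phase stands at 23.7 kcal/mol above the minimum at the reactant end of the path; C3-H1 is 1.11 Å long (bond order 0.89), C1-H1 is 2.62 Å long (0.00), N7-C3 is 2.19 Å long (0.17). The point at 99% of that stretch is not the path's end: its energy stands 19.9 kcal/mol above the minimum at the product end of the path. The step has a reaction energy in electronic energy between the minima at the two ends of the path at B3LYP-D3(BJ)/def2-SVP in the gas phase that comes to 3.8 kcal/mol.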